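What sits on the reacting atoms? In `C[CH:7]=O` the carbon C7 carries a methyl group, a doubly bonded oxygen and the hydrogen H7. In `[H]/N=C\[C:9](C)=[CH2:2]` C2 is a terminal methylene carbon, doubly bonded to C9 as drawn. C9 bears a methyl group and the carbon of an imine group.

Which bonds must change to reach `[H]/N=C\[CH:9](C)[CH2:2][C:7](C)=O`? C2-C7 forms and C9-H7 forms, while C7-H7 breaks. C9-C2 drops to a single bond. The reacting atoms C7, H7, C9 and C2 make up a ring of four atoms at the transition state.

What would one expect from the structures alone? The forecaster reasoned that a bond to hydrogen adding over a double bond in so small a ring should cost a great deal of energy. It thought that the weakness of the aldehyde's bond to hydrogen and the oxygen next to the acyl carbon should take something off. It reasoned that the imine next to the alkene should help as well. The forecaster assumed that C7-H7 would have to be stretched a good deal before C7 could turn towards C2. It expected the small ring to force H7 close to C9. The forecaster judged that C9-H7 should be slightly further along than C7-H7, since it pictured H7 nearer to C9.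

Bond orders (Wiberg, IAO basis) and IAO charges are ours, at B3LYP-D3(BJ)/def2-SVP on the geometries of the RGD1 data set. The saddle point and the energies are that set's own: electronic energies at B3LYP-D3/TZVP in the gas phase, each side as the set optimised it, each molecule on its own. The set assigned the saddle point to this reaction with a trained classifier, and it reports no path followed from it at a DFT level.

Where do the atoms stand at the saddle point? The optimised structure has 1.77 Å for C9-H7 and 1.65 Å for C2-C7 and 1.22 Å for C7-H7 at the transition state. For the forming bond to hydrogen, the forecast of 1.40 Å for C9-H7 came out 0.37 Å too short. The forecast of 1.55 Å for C7-H7 came out 0.33 Å too long.

How far has each bond come? By bond order, C2-C7 has made 79% of its change in bond order, and C9-H7 has made 19% of its change in bond order. For the breaking bond, C7-H7 has made 26% of its change in bond order. At the transition state, C2-C7 is further along than C9-H7, and C2-C7 is further along than C7-H7 at the transition state. Concerning the two bonds to H7, the blind forecast that C9-H7 would be further along than C7-H7 at the transition state has the numbers leaning against it: they put C7-H7 ahead, though not by enough on every measure for a firm call.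

Which side does the saddle point look like? On average, counted over bond orders, the transition state is central.

How high is the climb? The calculation finds a 49.7 kcal/mol barrier above the separate reactants. On this energy, the blind forecast of 78.0 kcal/mol for the barrier came out 28.3 kcal/mol too high.

How do the two sides compare? The computed energies give a reaction energy that comes to -25.0 kcal/mol. For the way back there is a reverse barrier above the product that comes to 74.7 kcal/mol.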